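Let us begin with what we can read off the board, `C/[C:3]([CH3:8])=[CH:7]/[CH:1]=[N:5]/C1CC1>>C[C:3](=[CH2:8])/[CH:7]=[CH:1]\[NH:5]C1CC1`. The imine nitrogen N5 carries a cyclopropyl group, and its neighbour C1 carries a hydrogen. At the other end of the chain, C3 bears two methyl groups, and one of them holds C8. H8 starts on C8 and ends on N5. One bond forms, H8-N5, and one bond breaks, H8-C8. C8-C3 rises to a double bond and C7-C1 rises to a double bond, while C3-C7 drops to a single bond and C1-N5 drops to a single bond.

Now the second member, `CC(C)=C/C=N/c1ccccc1F`. It has the same chain with a 2-fluorophenyl group on N5, its fluorine ortho to the nitrogen. The one change we make therefore sits on an atom where a bond forms.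

The forecaster reasoned that an aryl ring on N5 would extend the conjugation and delocalize the nitrogen lone pair in the product. It expected the transition state to share part of that stabilization. The forecaster argued that the ortho fluorine should slightly assist a nitrogen taking up a hydrogen. The cyclopropyl group should offer neither extended conjugation nor inductive help. The forecaster expected the 2-fluorophenyl member to have the lower barrier, and it also guessed a figure for the gap between the two.

The setting, unless another is named: electronic energy, ωB97M-V/def2-TZVP//B3LYP-D3(BJ)/def2-SVP, the gas phase; a barrier is measured from the reactant at its lowest located minimum. The blind forecast that the 2-fluorophenyl member would have the lower barrier holds: the barrier in electronic energy above the reactant at its lowest located minimum at ωB97M-V/def2-TZVP//B3LYP-D3(BJ)/def2-SVP in the gas phase for the 2-fluorophenyl member, 30.1 kcal/mol, is lower than that for the cyclopropyl member, 32.4 kcal/mol. On the size of the gap, the blind forecast of 2.0 kcal/mol for the gap by which the 2-fluorophenyl member would lie below the other, both barriers taken in electronic energy above the reactant at its lowest located minimum at ωB97M-V/def2-TZVP//B3LYP-D3(BJ)/def2-SVP in the gas phase, came out 0.3 kcal/mol too small, which counts as a hit. In the calculation, the barrier in electronic energy above the reactant at its lowest located minimum at ωB97M-V/def2-TZVP//B3LYP-D3(BJ)/def2-SVP in the gas phase of the 2-fluorophenyl member lies 2.3 kcal/mol below that of the cyclopropyl member.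

Let us now go to the two transition states. The bond orders are of Wiberg's kind, in the IAO basis, at B3LYP-D3(BJ)/def2-SVP. The change sits on N5, so we ask first about H8-N5 and then about H8-C8 on the other side of the moving hydrogen. The two members are about the same in the H8-N5 distance, the H8-C8 distance, the share of its change in bond order that H8-N5 has made and the share of its change in bond order that H8-C8 has made, all at the transition state. For the 2-fluorophenyl member on its own, H8-C8 and H8-N5 are about equally far along at the transition state of the 2-fluorophenyl member. Along the path, the transition state is central in both members.

Where does the step end? At the product end of the path, the reaction energy in electronic energy between the reactant and the product, each at its lowest located minimum at ωB97M-V/def2-TZVP//B3LYP-D3(BJ)/def2-SVP in the gas phase for the 2-fluorophenyl member, 3.5 kcal/mol, is lower than that for the cyclopropyl member, 5.8 kcal/mol.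

Back to the two barriers: the barrier in electronic energy above the reactant at its lowest located minimum at B3LYP-D3(BJ)/def2-SVP in the gas phase for the cyclopropyl member, 28.6 kcal/mol, is higher than that for the 2-fluorophenyl member, 26.0 kcal/mol.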